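What exactly changes between the two sides of this step, atom by atom?

Let us read it from the drawing, `CC(C)(C)[C:2](c1ccco1)=[O+:9][BH3-:1]>>CC(C)(C)[C@@H:2](c1ccco1)[O:9][BH2:1]`, where C2 carries a tert-butyl group and a furan ring, attached through the ring carbon next to the ring oxygen.

The step drawn here, read from left to right, is a hydride shift from boron to carbon in the Lewis adduct of a borane and a carbonyl compound.

The left side is a single molecule, the adduct of borane with a ketone. Its carbonyl oxygen O9 is double-bonded to C2 and singly bonded to B1, and B1 holds three hydrogens, H1 among them. As drawn, O9 carries a positive formal charge and B1 a negative one. C2 has three partners here, the tert-butyl group, the furan ring and O9, and it bears no hydrogen.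

The right side is also a single molecule, an alkoxyborane. H1 passes from B1 to C2. The H1-C2 bond is new on the product side, and the B1-H1 bond is gone. C2-O9 drops to a single bond. O9 now stands between C2 and B1, B1 holds two hydrogens, and neither atom carries a formal charge. C2 has four different partners, the former H1, O9, the tert-butyl group and the furan ring, and it is drawn as a stereocentre of one defined configuration.

A reaction energy is the difference between the reactant and the product, each at its lowest located minimum; one set of geometries, optimised at B3LYP-D3(BJ)/def2-SVP, serves both levels; the comparison is of electronic energies in the gas phase.

The reaction energy of this step is -28.6 kcal/mol at B3LYP-D3(BJ)/def2-SVP, -28.4 kcal/mol at B3LYP-D3(BJ)/def2-TZVP: the reaction energy shifts by +0.2 kcal/mol.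

Among the 253 steps counted for this class, the median shift is +1.1 kcal/mol, with eight of ten between +0.3 kcal/mol and +1.5 kcal/mol; this step is among those counted and lies under that span.

Given a further step of the class, the estimate of the reaction energy at B3LYP-D3(BJ)/def2-TZVP is the value at B3LYP-D3(BJ)/def2-SVP plus 1.1 kcal/mol, usually to within 0.8 kcal/mol, that span's farthest reach from its median; what the margin covers is the shift's spread among the counted steps, not the error of either level.

Worked on this step, -28.6 kcal/mol plus 1.1 kcal/mol makes -27.5 kcal/mol; the value computed at B3LYP-D3(BJ)/def2-TZVP is -28.4 kcal/mol, a gap of 0.9 kcal/mol, outside the margin.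

How often such an estimate holds was counted on some computed cases of the class; for further cases it may hold less often.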